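Reading this as a bench chemist, I begin with what the forecaster had in hand: the drawn structures, the list of bonds that change, the level and the medium. It had no energy, no bond length and no other number from the calculation. The drawing is `C[CH2:4][CH:1]1[C:3](=O)[CH:9]1C>>C[CH2:4][CH:9](C)[CH:1]=[C:3]=O`.

On the left stands a cyclopropanone, a three-membered ring made of C1, C3 and C9. C3 is the carbonyl carbon, C1 carries an ethyl group through its methylene carbon C4, and C9 carries a methyl group. On the right stands a ketene. C3 is now the central carbon of the ketene unit and keeps its oxygen, C1 is the terminal carbon of that unit, and C9 is a saturated carbon that carries both the methyl and the ethyl group. The ethyl group has therefore moved from C1 to C9, with its own far methyl simply riding along. Reading the labels, C1-C4 breaks and C9-C4 forms. C9-C3 breaks, so the ring opens, and C1-C3 rises to a double bond.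

From these structures, the forecaster reasoned that the ring would open in one move with the shift of the ethyl group. It reasoned that the transition state would have to carry a partly broken ring bond, a partly broken C1-C4 and a partly formed C9-C4 all at once. The forecaster thought the alkyl groups on the ring should give some help. Even so, the forecaster judged that this reorganization would be a demanding one; it guessed its figure for the barrier on that ground. It expected the ring bond C9-C3 to be the leading event, already stretched past a normal single bond at the transition state. The forecaster pictured the ethyl carbon in a bridged position, with C1-C4 only moderately stretched. It reasoned that C9-C4 would still be long and that the ring bond would be far from gone; it concluded that the transition state would resemble neither end strongly and would be central.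

Now to the calculation, and the first thing I want to know about any step is how hard it is to climb. What follows is electronic energy at ωB97M-V/def2-TZVP on geometries from B3LYP-D3(BJ)/def2-SVP in the gas phase wherever nothing else is named, with each barrier counted from the minimum at the reactant end of the path. For the overall change the calculation gives a -18.6 kcal/mol reaction energy in electronic energy between the minima at the two ends of the path at ωB97M-V/def2-TZVP//B3LYP-D3(BJ)/def2-SVP in the gas phase. For the climb to the saddle point the computed value is a barrier of 84.6 kcal/mol in electronic energy above the minimum at the reactant end of the path at ωB97M-V/def2-TZVP//B3LYP-D3(BJ)/def2-SVP in the gas phase. The blind forecast of 42.0 kcal/mol for the barrier in electronic energy above the minimum at the reactant end of the path at ωB97M-V/def2-TZVP//B3LYP-D3(BJ)/def2-SVP in the gas phase lies 42.6 kcal/mol under the calculated value.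

What does the saddle point look like? Start with the bond that the ethyl group has to leave. The optimised structures have C1-C4 measuring 1.52 Å at the reactant end of the path and C1-C4 measuring 1.89 Å at the transition state. The forecast of 1.92 Å for C1-C4 is 0.03 Å longer than the calculated value and counts as a hit. Now the bond that the ethyl group moves onto, which shows C9-C4 measuring 1.91 Å and C9-C4 measuring 1.54 Å at the product end of the path. C9-C4 at the transition state, 1.91 Å, and C1-C4, 1.89 Å, are about the same. The ring bond comes in with C9-C3 measuring 1.47 Å at the reactant end of the path and C9-C3 measuring 1.49 Å at the transition state. The forecast of 2.25 Å for C9-C3 is 0.76 Å longer than the calculated value.

The motion across the pass tells the same atoms' story in another way. The saddle point carries a single imaginary frequency of 497i cm-1. Of the stretching of the three forming and breaking bonds in the imaginary mode, C1-C4 makes up 57%. Of the stretching of the three forming and breaking bonds in the imaginary mode, C9-C4 makes up 42%. Of the stretching of the three forming and breaking bonds in the imaginary mode, C9-C3 makes up 2%.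

Lengths are one measure, and bond orders are the other. The charges are IAO charges and the bond orders are of Wiberg's kind, in the IAO basis, at B3LYP-D3(BJ)/def2-SVP. The saddle point has a bond order of 0.54 for C9-C4 at the transition state, a bond order of 0.54 for C1-C4 and a bond order of 0.92 for C9-C3. The carbon pair of the coming ketene unit shows a bond order of 1.27 for C1-C3. Set against the two ends of the path, C9-C4 has covered 54% of the way to its product bond order, and C1-C4 has covered 46% of the way to its product bond order. On the ring side, C9-C3 has covered 4% of the way to its product bond order. On average the three forming and breaking bonds stand at 35% of their change in bond order. Along the path the bonds change in one stage, and along the path C1-C4 changes before C9-C3. The forecast that the ring bond C9-C3 would be the leading event does not hold. On where the saddle point sits along the path, the blind forecast that the transition state would be central does not hold: the saddle point is early.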